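At the reactant end of the path, every bond stands as drawn on the left of this reaction: `CC(=O)/[CH:2]=[N+:3](/C)[O-:1].Br[C:6]#[CH:5]>>CC(=O)[C@@H:2]1[N:3](C)[O:1][C:6](Br)=[CH:5]1`. The step drawn here, read from left to right, is a 1,3-dipolar cycloaddition of a nitrone to an alkyne.

On the left, C2 carries a hydrogen and a carbonyl group that bears a methyl group, and a double bond joins C2 to N3. N3 carries a methyl group and O1; N3 bears the formal positive charge and O1 the formal negative one. In the second molecule, a triple bond joins C5 to C6; C5 carries a hydrogen and C6 the bromine.

On the right, the drawing has a ring of five atoms: C2, N3, O1, C6 and C5. Two bonds form, C2-C5 and O1-C6. C2-N3 drops to a single bond, and C5-C6 is drawn double there, with the bromine still on C6. The formal charges on N3 and O1 are gone, and C2 carries four different groups. The methyl group on N3 and the carbonyl group on C2 are drawn unchanged.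

Now the path itself. Energies are given in electronic energy at B3LYP-D3(BJ)/def2-SVP in the gas phase and a barrier is counted from the complex of the two partners, unless something else is named. Charges are IAO charges and bond orders are Wiberg bond orders in the IAO basis.

Where does the transition state lie? The transition state is reached at 38% of the stretch of the path in which the bonds change. The atoms to read there are C2 with C5 and O1 with C6: once 38% of the stretch of the path in which the bonds change lies behind, the electronic energy at B3LYP-D3(BJ)/def2-SVP in the gas phase has come to 13.8 kcal/mol above the complex of the two partners; C2-C5 measures 2.22 Å (bond order 0.31), O1-C6 measures 2.12 Å (0.30). In the transition state the reacting atoms form a ring of five atoms, and the carbonyl group on C2 is s-trans.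

How high is the climb to this transition state? The calculation gives a 13.8 kcal/mol barrier at B3LYP-D3(BJ)/def2-SVP in the gas phase, in electronic energy, above the complex of the two partners, with a 15.7 kcal/mol barrier at ωB97M-V/def2-TZVP//B3LYP-D3(BJ)/def2-SVP in the gas phase, in electronic energy, above the complex of the two partners beside it.

Is the transition state early or late? Early or late is judged here by the bond orders: on average the two forming bonds have come 29% of their way at the transition state (early under 40%, late over 60%), which makes it early; the place on the way, in per cent of the stretch, is a second measure. The path has a single stage.

Then the atoms to read are again C2 with C5 and O1 with C6: once 98% of the stretch of the path in which the bonds change lies behind, the electronic energy at B3LYP-D3(BJ)/def2-SVP in the gas phase has come to 35.6 kcal/mol below the complex of the two partners; C2-C5 measures 1.58 Å (bond order 0.93), O1-C6 measures 1.44 Å (0.98).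

From the point at 98% of that stretch the energy has 9.0 kcal/mol yet to fall to the minimum at the product end of the path. For the step as drawn, the calculation finds a -44.6 kcal/mol reaction energy at B3LYP-D3(BJ)/def2-SVP in the gas phase, in electronic energy, between the minima at the two ends of the path.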